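`[H]/N=[C:2](\N)[CH2:1][NH:3][N:5](C)C`

Start with the ring of four reacting atoms at the saddle point of this step, C1, C2, N5 and N3, and find those atoms in the reaction as drawn: `[H]/N=[C:2](\N)[CH2:1][NH:3][N:5](C)C>>[NH:3]=[CH2:1].[H]/N=[C:2](\N)[N:5](C)C`. The steps of one class all share one pattern of changing bonds between the same elements; in this step a carbon-nitrogen bond forms, a carbon-carbon bond breaks, a nitrogen-nitrogen bond breaks and a carbon-nitrogen single bond becomes a double bond; the members are steps that start from one molecule, taken from a public data set and computed anew. The sorting looks at the changing bonds and at which of them share an atom, at nothing beyond in the molecule; the members hold up to 9 non-hydrogen atoms.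

What do you have on the left? One neutral molecule, and you can read it as a chain: C2, C1, N3, N5. C2 is the carbon of an amidine. It bears an imino group and an amino group, and its third neighbour is the methylene carbon C1. C1 is joined to N3, a nitrogen that carries one hydrogen. N3 is joined to N5 by a nitrogen-nitrogen single bond, the link of a hydrazine, and N5 carries two methyl groups.

What happens to that chain? Two bonds break and one forms. C1-C2 breaks and N5-N3 breaks. N5-C2 forms, a new bond between the two ends of the chain. C1-N3 rises to a double bond.

And what do you get on the right? One molecule has become two. C1 and N3 now make up methanimine, `[CH2:1]=[NH:3]`, with its new carbon-nitrogen double bond. C2 now bears N5 in place of C1, and the new bond makes the second product a guanidine, `[H]/N=C(\N)N(C)C`.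

One level throughout, B3LYP-D3(BJ)/def2-SVP, geometries and harmonic frequencies included; 298.15 K, an ideal gas at 1 atm; in this class one molecule passes through the saddle point; each barrier is taken from the minimum at the reactant end of the path. Three terms lead from the electronic barrier to the free energy of activation: zero-point energy, thermal enthalpy, and minus the temperature times the entropy, each as a change. A correction of -1.4 kcal/mol leads from this step's barrier of 76.2 kcal/mol in electronic energy to 74.8 kcal/mol in free energy. 55 of this class's steps give a median correction of -2.7 kcal/mol; their middle four fifths span -4.3 kcal/mol to -1.0 kcal/mol; the step told here lies inside that range. On a further step of the class take 2.7 kcal/mol off the electronic barrier and keep a margin of 1.7 kcal/mol: that held in at least four of five counted steps. Here: 73.5 kcal/mol with the median correction, 74.8 kcal/mol by the calculation: 1.3 kcal/mol apart, inside the margin.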